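Start with the drawing: you can read a good deal off it yourself. Here is the step: `C/[N+:9]([O-:2])=[CH:7]/C#N.FC(F)(F)[N:8]=[CH2:4]>>C[N:9]1[O:2][CH2:4][N:8](C(F)(F)F)[C@@H:7]1C#N`. Take the left-hand partner, `C/[N+:9]([O-:2])=[CH:7]/C#N`. N9 carries a methyl group and the formal positive charge, O2 carries the formal negative charge, and C7, doubly bonded to N9, bears one hydrogen and a cyano group. Now the other partner, `FC(F)(F)[N:8]=[CH2:4]`. N8 carries the trifluoromethyl group, and C4, doubly bonded to N8, is a plain methylene end with two hydrogens.

The step drawn here, read from left to right, is a 1,3-dipolar cycloaddition of a nitrone to an imine.

Compare the two sides and you can name the bonds that must form: there are two of them, C7-N8 and O2-C4. In `C[N:9]1[O:2][CH2:4][N:8](C(F)(F)F)[C@@H:7]1C#N` you find N9, O2, C4, N8 and C7 joined in a five-membered ring. C7-N9 drops to a single bond, and N8-C4 drops to a single bond too. The formal charges on N9 and O2 are gone in that drawing. N9 keeps its methyl group, C7 keeps its cyano group and now holds two nitrogens, N8 and N9, and C4 stands between O2 and N8 as a methylene group.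

The energy and the place of the transition state lie beyond the drawing, and we go after those now. The setting, unless another is named: electronic energy, B3LYP-D3(BJ)/def2-SVP, the gas phase, with a barrier measured from the complex of the two partners. By bond order is meant the Wiberg bond order in the IAO basis. Along the path the bonds change in one stage.

Begin your walk along the path at C7-N8 and O2-C4, and keep both labels in mind. Once 24% of the stretch of the path in which the bonds change lies behind, the electronic energy at B3LYP-D3(BJ)/def2-SVP in the gas phase has come to 12.2 kcal/mol above the complex of the two partners; C7-N8 measures 2.55 Å (bond order 0.08), O2-C4 measures 2.18 Å (0.18).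

Where does the transition state lie? The transition state is reached at 55% of the stretch of the path in which the bonds change.

How far have the two forming bonds changed by then? The two forming bonds have made 44% of their change in bond order at the transition state, on average: by that measure (under 40% early, over 60% late) it is central; where it lies on the way, in per cent of the stretch, is another measure. This transition state is the exo one: the trifluoromethyl group on N8 points away from N9, the dipole's middle atom.

How high is that transition state? The calculation gives a 21.1 kcal/mol barrier at B3LYP-D3(BJ)/def2-SVP in the gas phase, in electronic energy, above the complex of the two partners. Beside it stands a 21.2 kcal/mol barrier at ωB97M-V/def2-TZVP//B3LYP-D3(BJ)/def2-SVP in the gas phase, in electronic energy, above the complex of the two partners.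

Beyond the transition state, turn to C7-N8 and O2-C4 again. Once 76% of the stretch of the path in which the bonds change lies behind, the electronic energy at B3LYP-D3(BJ)/def2-SVP in the gas phase has come to 14.3 kcal/mol above the complex of the two partners; C7-N8 measures 1.95 Å (bond order 0.59), O2-C4 measures 1.55 Å (0.83).

The path goes on beyond the point at 76% of that stretch: the energy there is still 23.3 kcal/mol above the minimum at the product end of the path. The step as drawn comes out with a -9.0 kcal/mol reaction energy at B3LYP-D3(BJ)/def2-SVP in the gas phase, in electronic energy, between the minima at the two ends of the path.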